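`c1c(C[N:5]([C@H](C[C@H](N)C(N2CCCCC2)=O)C(C)C)CCC[CH2:4][Br:8])ccc(c1)Cl`

On N5 sit three carbon groups: a chlorobenzyl group, a four-carbon chain, and a branched carbon bearing an isopropyl group. That branched carbon also carries a side chain with a primary amino group and an amide. C4 is the terminal carbon of the four-carbon chain and carries Br8. The step as drawn is `c1c(C[N:5]([C@H](C[C@H](N)C(N2CCCCC2)=O)C(C)C)CCC[CH2:4][Br:8])ccc(c1)Cl>>O=C([C@H](C[C@H](C(C)C)[N+:5]1(CCC[CH2:4]1)Cc1ccc(Cl)cc1)N)N1CCCCC1.[Br-:8]`. The drawing shows a displacement of bromide by an amine of the same chain, which closes a ring. N5-C4 forms and C4-Br8 breaks. The product side holds a five-membered ring containing a positively charged nitrogen, beside a bromide ion.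

The forecaster reasoned that the step creates charge separation, with only the molecule itself to stabilise the ion pair. The forecaster expected this to push the barrier up. A primary carbon at C4, bromide as the leaving group and the short tether should lower it. The departing bromide might also find helpful contacts with the amino hydrogens. The two large groups on N5 and an imperfect attack angle should raise the barrier again. The chloroaryl group should weaken the nucleophile slightly. The forecaster reasoned that C4-Br8 would have to stretch a long way before the charge transfer paid off. It reasoned that N5-C4 should be fairly short at the saddle point.

The optimised reactant has C4-Br8 of length 1.95 Å in the path's first minimum, and the product has N5-C4 measuring 1.52 Å at the product end of the path. Between these two pictures stands the transition state, which shows 2.08 Å for N5-C4 and 2.48 Å for C4-Br8 in the transition state. The forecast of 2.05 Å for N5-C4 lay 0.03 Å too short. On the bromine side, the forecast of 2.60 Å for C4-Br8 proved 0.12 Å too long.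

Next comes the bonding at that saddle point. The Wiberg bond orders come from GFN2-xTB. The structure has N5-C4 with a bond order of 0.30 in the transition state and C4-Br8 with a bond order of 0.57.

How high is the climb? Gas-phase electronic energy is meant, measured from the starting minimum, unless noted. Behind coordinates and energies stands a neural network potential named OrbMol v2. The climb comes out as a 26.6 kcal/mol barrier. The blind forecast of 23.0 kcal/mol for the barrier came out 3.6 kcal/mol too low. For the ring closure as a whole, the computation finds a -0.2 kcal/mol reaction energy from one end of the path to the other, with the products still together as an ion pair. The path began from a single starting conformer. The potential approximates ωB97M-V in def2-TZVPD.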